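Notes for later on this step: `COC(OC)/[N:9]=[C:5](\C)[O:8][c:4]1ccccc1>>COC(OC)[N:9]([C:5](C)=[O:8])[c:4]1ccccc1`.

The forecaster reasoned that C4 would have to be bonded to both N9 and O8 at the transition state, since those two atoms were attached to the same carbon C5. As drawn, from left to right, this step is a Chapman rearrangement. Reading the drawing: the phenyl ring leaves O8 and ends up on N9, so C4-N9 forms and C4-O8 breaks. C5-O8 rises to a double bond and C5-N9 drops to a single bond. C5 also carries a methyl group, and N9 keeps the carbon with its two methoxy groups throughout.

The forecaster pictured a ring through O8, C5, N9 and C4 at that point, and it judged that ring to be costly in energy. It also expected C4 to be pushed toward a tetrahedral, cyclohexadienyl-like arrangement. The forecaster argued that negative charge on the ring would have no comfortable place to go, since the phenyl group carried no electron-withdrawing substituent. The forecaster thought the dimethoxymethyl group would slightly weaken the nucleophilicity of N9 and nudge the barrier up. It thought the methyl group on C5 would be a spectator. The forecaster concluded that the step should be intrinsically slow, with the drive toward the amide arriving mostly past the transition state.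

For the geometry, both C4-N9 and C4-O8 should be long and of comparable length at the transition state, with C4-O8 slightly the longer of the two. The forecaster reasoned that a partial bond from oxygen to carbon would be stretched further by the time N9 had reached bonding distance. The forecaster judged that both bonds should stand about midway between formed and broken, and it pictured the phenyl ring as only partly disturbed. It concluded that the transition state should sit centrally on the path.

Time for the calculation. Barriers are counted from the minimum at the reactant end of the path; unless something else is named they are given in electronic energy, in the gas phase, at ωB97M-V/def2-TZVP//B3LYP-D3(BJ)/def2-SVP. Height comes up next, and for this step the calculation gives a barrier of 41.8 kcal/mol in electronic energy above the minimum at the reactant end of the path at ωB97M-V/def2-TZVP//B3LYP-D3(BJ)/def2-SVP in the gas phase. The blind forecast of 38.0 kcal/mol for the barrier in electronic energy above the minimum at the reactant end of the path at ωB97M-V/def2-TZVP//B3LYP-D3(BJ)/def2-SVP in the gas phase came out 3.8 kcal/mol too low. Overall, the step comes with a -17.0 kcal/mol reaction energy in electronic energy between the minima at the two ends of the path at ωB97M-V/def2-TZVP//B3LYP-D3(BJ)/def2-SVP in the gas phase. As for the shape of the route, the path runs in one stage, and the saddle point carries a single imaginary frequency of 592i cm-1.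

Now the geometry, bond by bond. The breaking bond goes from a C4-O8 distance of 1.39 Å at the reactant end of the path to a C4-O8 distance of 1.73 Å at the transition state. The forecast of 2.00 Å for C4-O8 came out 0.27 Å too long. The forming bond shows a C4-N9 distance of 1.85 Å. The forecast of 1.95 Å for C4-N9 came out 0.10 Å too long, which counts as a hit. The guess that C4-O8 would be the longer of the two bonds at the transition state did not hold. Next comes a C4-N9 distance of 1.43 Å at the product end of the path.

Then the bond orders, which need a definition. Charges are IAO charges and bond orders are Wiberg bond orders in the IAO basis, at B3LYP-D3(BJ)/def2-SVP. Around C4 the optimised structure has a C4-N9 bond order of 0.50 at the transition state and a C4-O8 bond order of 0.55. Around C5 it has an O8-C5 bond order of 1.33 and a C5-N9 bond order of 1.49. For the charges, compare N9 with a charge of -0.39 e at the reactant end of the path with N9 with a charge of -0.28 e at the transition state. Likewise compare O8 with a charge of -0.31 e at the reactant end of the path with O8 with a charge of -0.38 e at the transition state. Of the stretching of the two forming and breaking bonds in the imaginary mode, C4-O8 makes up 62%. C4-N9 has made 50% of its change in bond order at the transition state, and C4-O8 has made 44% of its change in bond order. The two forming and breaking bonds have made 47% of their change in bond order on average. That leaves the position along the path: the blind forecast that the transition state would be central holds: this is a central transition state.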